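`CC(C)(C)[Si:5](C)(C)[CH2:4][C:3]#[N:2]`

Notes to self: read the groups first. Si5 carries a tert-butyl group and two methyl groups, and its fourth bond goes to the methylene carbon C4. C4 is joined to C3, the carbon of the cyano group. N2 closes that group and bears no substituent. The reaction as drawn: `CC(C)(C)[Si:5](C)(C)[CH2:4][C:3]#[N:2]>>CC(C)(C)[Si:5](C)(C)[N:2]=[C:3]=[CH2:4]`. The step drawn here, read from left to right, is a 1,3 shift of silicon from carbon to nitrogen in alpha-silyl nitriles.

As drawn, Si5-N2 forms and Si5-C4 breaks. C4-C3 rises to a double bond, and the triple bond C3-N2 becomes a double bond.

Here is what a forecaster expected from the structures alone. The forecaster reasoned that silicon would accept a fifth contact readily. It reasoned that the nitrogen lone pair could then reach toward Si5 while Si5-C4 was still largely intact. The forecaster concluded that Si5-N2 would form ahead of the Si5-C4 cleavage. It expected no stable intermediate, and it expected a single stage through one transition state. The forecaster judged that the cumulated product would be less stable than the reactant, and it reasoned that the step would be uphill with a late transition state. It pictured the cyanomethyl unit bending so that N2 could swing toward silicon, and it thought this would cost energy. The forecaster thought that the climb would also come from partial loss of the silicon-carbon bond before the silicon-nitrogen bond was complete.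

Now the energies and the bond orders. Unless something else is named, barriers are counted from the minimum at the reactant end of the path and given in electronic energy, in the gas phase, at B3LYP-D3(BJ)/def2-SVP. The charges are IAO charges and the bond orders are of Wiberg's kind, in the IAO basis.

The two bonds to watch are Si5-N2 and Si5-C4. 1% into the stretch of the path in which the bonds change, the electronic energy at B3LYP-D3(BJ)/def2-SVP in the gas phase stands at 17.5 kcal/mol above the minimum at the reactant end of the path; Si5-N2 is 2.91 Å long (bond order 0.03), Si5-C4 is 1.97 Å long (0.73).

Where does the transition state lie? The transition state comes at 45% of the stretch of the path in which the bonds change. The blind forecast that the transition state would be late does not hold: early or late is judged here by the bond orders: on average the two forming and breaking bonds have come 50% of their way at the transition state (early under 40%, late over 60%), which makes it central; the place on the way, in per cent of the stretch, is a second measure.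

How high is the climb to it? The calculation gives a barrier of 53.2 kcal/mol in electronic energy above the minimum at the reactant end of the path at ωB97M-V/def2-TZVP//B3LYP-D3(BJ)/def2-SVP in the gas phase. Beside it stands a barrier of 55.4 kcal/mol in electronic energy above the minimum at the reactant end of the path at B3LYP-D3(BJ)/def2-SVP in the gas phase. The blind forecast of 35.0 kcal/mol for the barrier in electronic energy above the minimum at the reactant end of the path at B3LYP-D3(BJ)/def2-SVP in the gas phase came out 20.4 kcal/mol too low.

Do Si5-N2 and Si5-C4 change together or one after the other? The blind forecast that Si5-N2 would change before Si5-C4 along the path does not hold: along the path Si5-C4 changes before Si5-N2. Si5-C4 has made half of its change by 32% of the stretch of the path in which the bonds change, and Si5-N2 has made half of its change by 59% of that stretch. As for the shape of the path, the blind forecast that the path would run in one stage holds: along the path the bonds change in one stage.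

Now Si5-N2 and Si5-C4 again, on the other side of the saddle. 99% into the stretch of the path in which the bonds change, the electronic energy at B3LYP-D3(BJ)/def2-SVP in the gas phase stands at 17.5 kcal/mol above the minimum at the reactant end of the path; Si5-N2 is 1.82 Å long (bond order 0.72), Si5-C4 is 3.35 Å long (0.03). The point at 99% of that stretch is not the path's end: its energy stands 10.5 kcal/mol above the minimum at the product end of the path. The calculation gives a 7.0 kcal/mol reaction energy in electronic energy between the minima at the two ends of the path at B3LYP-D3(BJ)/def2-SVP in the gas phase.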